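Notes to self on what "the barrier" means for this cycloaddition. Start with what is drawn. The ylide `C/[N+:6]([CH2-:3])=[CH:1]/[C:4](C)=[O:5]` has a carbanionic methylene end C3, a positively charged N6 carrying a methyl group, and C1, which bears the acetyl group through C4 with its oxygen O5. The alkyne `C[C:7]#[CH:9]` has a methyl group on C7 and a hydrogen on C9. In the step C1-C7 forms and C3-C9 forms, so a ring closes, and the product `CC(=O)[C@@H]1C(C)=CCN1C` is a five-membered ring as drawn. In the transition state the carbonyl group C4=O5 is s-cis to the reacting N6=C1 double bond.

Before any number, the outside view. The forecaster reasoned that the acetyl group would pull electron density out of the dipole and stabilise it, which should make the ylide less reactive. It thought that the alkyne would be unactivated, with a weakly donating methyl group on the carbon that bonds to the acyl-bearing end. The orbital matching was expected to be moderate. For the reaction energy the forecaster argued that a pi bond of the alkyne and the delocalised pi system of the ylide would be traded for two strong sigma bonds. It expected the conjugative stabilisation given up by the ylide to trim that release only slightly.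

Convention for the energies: what follows is electronic energy at ωB97M-V/def2-TZVP on geometries from B3LYP-D3(BJ)/def2-SVP in the gas phase wherever nothing else is named, with each barrier counted from the separated molecules. For the saddle point the calculation gives a barrier of 8.1 kcal/mol in electronic energy above the separated molecules at ωB97M-V/def2-TZVP//B3LYP-D3(BJ)/def2-SVP in the gas phase. The blind forecast of 14.0 kcal/mol for the barrier in electronic energy above the separated molecules at ωB97M-V/def2-TZVP//B3LYP-D3(BJ)/def2-SVP in the gas phase came out 5.9 kcal/mol too high. The energy of the whole step is a -70.8 kcal/mol reaction energy in electronic energy between the separate, relaxed molecules of the two sides at ωB97M-V/def2-TZVP//B3LYP-D3(BJ)/def2-SVP in the gas phase. On that side, the blind forecast of -55.0 kcal/mol for the reaction energy in electronic energy between the separate, relaxed molecules of the two sides at ωB97M-V/def2-TZVP//B3LYP-D3(BJ)/def2-SVP in the gas phase came out 15.8 kcal/mol too high.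

Now the kinds of energy, one by one, for the same saddle point. With the vibrational ground level included I get a barrier of 9.3 kcal/mol in electronic energy with zero-point energy above the separated molecules at ωB97M-V/def2-TZVP//B3LYP-D3(BJ)/def2-SVP in the gas phase. The enthalpy of activation is the difference in enthalpy between the saddle point and the starting molecules. Here it stands as a barrier of 8.7 kcal/mol in enthalpy above the separated molecules at ωB97M-V/def2-TZVP//B3LYP-D3(BJ)/def2-SVP in the gas phase. Next comes a barrier of 20.8 kcal/mol in free energy (harmonic, 1 atm) above the separated molecules at ωB97M-V/def2-TZVP//B3LYP-D3(BJ)/def2-SVP in the gas phase. As a shift, going from electronic energy to free energy (harmonic, 1 atm) at B3LYP-D3(BJ)/def2-SVP in the gas phase raises the barrier, counted from the separated molecules, by 12.7 kcal/mol. Treating the low modes differently leaves a barrier of 20.9 kcal/mol in free energy (low modes after Grimme, 1 atm) above the separated molecules at ωB97M-V/def2-TZVP//B3LYP-D3(BJ)/def2-SVP in the gas phase.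

Then the level, with the geometries untouched: with the saddle point and the minima on both sides kept as optimised at B3LYP-D3(BJ)/def2-SVP, the barrier in electronic energy above the separated molecules in the gas phase comes to 4.4 kcal/mol at B3LYP-D3(BJ)/def2-SVP, 11.1 kcal/mol at B3LYP/6-31G(d), 7.0 kcal/mol at M06-2X/6-311+G(d,p), 9.4 kcal/mol at ωB97X-D/def2-TZVP and 8.1 kcal/mol at ωB97M-V/def2-TZVP. Two of the shifts are worth keeping in mind. Going from B3LYP-D3(BJ)/def2-SVP to B3LYP/6-31G(d)//B3LYP-D3(BJ)/def2-SVP, in electronic energy in the gas phase, raises the barrier, counted from the separated molecules, by 6.7 kcal/mol. Going from B3LYP-D3(BJ)/def2-SVP to ωB97X-D/def2-TZVP//B3LYP-D3(BJ)/def2-SVP, in electronic energy in the gas phase, raises the barrier, counted from the separated molecules, by 4.9 kcal/mol.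

Back to the home level for the other standard state, which is the number I will quote: a barrier of 19.0 kcal/mol in free energy (low modes after Grimme, 1 M) above the separated molecules at ωB97M-V/def2-TZVP//B3LYP-D3(BJ)/def2-SVP in the gas phase.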